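Which groups stand on the reacting atoms can be read from the drawing, `C[S@@:7](=[O:1])[C:4]1([CH3:3])CCCCCC1>>C[S:7][OH:1].C1CCC[C:4](=[CH2:3])CC1`.

The step drawn here, read from left to right, is a sulfoxide syn elimination.

What does the reactant hold? S7 carries a methyl group, O1 and C4, and the drawing fixes the configuration at sulfur. C4 carries S7, the methyl carbon C3 and two ring carbons. C3 carries H3 and two further hydrogens. The ring of this molecule has seven members, and its six remaining atoms are plain methylene carbons with no substituent. Along the chain O1, S7, C4, C3, H3, the atoms O1 and H3 stand at the two ends.

What stands on the product side? One molecule is methanesulfenic acid: S7 holds the methyl group and O1, and O1 holds the former H3. The other is methylenecycloheptane, in which C3 is a methylene end on C4. No atom on either side carries a formal charge as drawn.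

Which bonds are new and which are gone? H3-O1 is new on the product side. H3-C3 and C4-S7 are gone, and the loss of C4-S7 divides the reactant into the two product molecules. H3 passes from C3 to O1. C3-C4 rises to a double bond. The sulfur-oxygen bond is drawn double in the reactant and single in the acid.

By reaction energy is meant the difference between the separate, relaxed molecules of the two sides; the geometries come from B3LYP-D3(BJ)/def2-SVP and stay the same at both levels; electronic energies in the gas phase are used throughout. At B3LYP-D3(BJ)/def2-SVP this step's reaction energy is 12.4 kcal/mol; at B3LYP-D3(BJ)/def2-TZVP it is 17.2 kcal/mol: a shift of +4.8 kcal/mol. For this class (121 counted steps), the median shift is +4.7 kcal/mol, with eight of ten between +2.9 kcal/mol and +6.1 kcal/mol; this step is not among those counted; it lies inside that span. On a further step of the class, the class's rule gives that step's reaction energy at B3LYP-D3(BJ)/def2-TZVP as the one at B3LYP-D3(BJ)/def2-SVP plus 4.7 kcal/mol, usually to within 1.8 kcal/mol, that span's farthest reach from its median; the margin is on the shift between the two levels alone, not on how accurate either level is. This step by the rule: 12.4 kcal/mol plus 4.7 kcal/mol comes to 17.1 kcal/mol, where B3LYP-D3(BJ)/def2-TZVP gives 17.2 kcal/mol, 0.1 kcal/mol away, inside the margin; the rule aside, 4.8 kcal/mol separates the value at B3LYP-D3(BJ)/def2-SVP from the value at B3LYP-D3(BJ)/def2-TZVP.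

How often such an estimate holds was counted on some computed cases of the class; for further cases it may hold less often.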